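`[Rh+2:6]<-1<-2<-3<-4(<-[cH]5[cH-]1[cH]4[cH]2[cH]53)([O:5]C(=[O:4])C(C)(C)C)<-[n:1]1c(-c2occ[cH:3]2)c(=O)n2CCN(c3ccccc3Cl)c2n1`

On both sides of this step the cyclopentadienyl ring stays on Rh6, N1 of the fused ring system stays on the metal, O5 stays attached to Rh6, and the chlorophenyl group on the far ring sits untouched, and your question of what actually moves here begins from that fixed frame. Here is the step: `[Rh+2:6]<-1<-2<-3<-4(<-[cH]5[cH-]1[cH]4[cH]2[cH]53)([O:5]C(=[O:4])C(C)(C)C)<-[n:1]1c(-c2occ[cH:3]2)c(=O)n2CCN(c3ccccc3Cl)c2n1>>[Rh+2:6]<-1<-2<-3<-4<-5(<-[O:5]=C(C(C)(C)C)[OH:4])([c:3]6c(occ6)-c6[n:1]5nc5N(CCn5c6=O)c5ccccc5Cl)<-[cH]5[cH]4[cH]3[cH]1[cH-]52`. What happens here is a carbon-hydrogen cleavage at rhodium in which a bound carboxylate takes the hydrogen. In the drawing Rh6-C3 and H3-O4 form while C3-H3 breaks. The origin of the energies and geometries is OrbMol v2, which is a neural network potential. In the starting complex Rh6 carries cyclopentadienyl and pivalate, and the drawing omits it, but at the start C3 is in contact with Rh6. The system is a singly charged cation, taken without a counterion. The start is the form with one arm of the carboxylate free, and the cost of reaching it from the chelate is not counted.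

The forecaster saw the kind of step, the drawing and a short note on the start, and no number. It reasoned that a bare cyclopentadienyl ring donated less than a permethylated one, which left the cationic rhodium quite electrophilic, with N1 anchoring the substrate and O5 holding the pivalate while O4 stayed free as an internal base. With C3 already touching Rh6, it took the start for a pre-organised complex in which much of the cost of bringing the ring up and opening the carboxylate had been paid, and it looked for a modest barrier. A fairly strong carboxylate base and a nucleophilic furan carbon pointed the same way, and the metallacycle closed through N1 and C3 seemed almost free of strain, apart from a slight outward splay at the furan. In the product it weighed a strong Rh6-C3 bond and a neutral acid held through O5 against the ionic rhodium-carboxylate bond and the C3-H3 bond, judged the exchange close to balanced, and let chelation and possible hydrogen bonding from the new O4-H3 group tip it mildly downhill. At the transition state it pictured Rh6-C3 only slightly longer than a finished bond and the proton roughly midway in transfer.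

Here is what the calculation found. OrbMol v2 imitates ωB97M-V/def2-TZVPD; a small network taught at that level on like steps corrected its electronic energies. Zero-point energy is not part of the electronic energies, while a hydrogen moves in this step. Gas-phase electronic energy is meant, counted from the first minimum. The step costs a barrier of 7.9 kcal/mol. One initial conformer stands behind the barrier. The guess for the barrier, 10.5 kcal/mol, came out 2.6 kcal/mol too high. The second minimum sits 10.4 kcal/mol below the first. The same top then demands 18.3 kcal/mol for the reverse step. On the end minus the start the forecaster said -4.0 kcal/mol, which is 6.4 kcal/mol too high.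

Now follow the atoms. Rh6-C3 runs from 2.48 Å at the outset to 2.16 Å at the top and to 2.02 Å at the finish. The guess for Rh6-C3 at the transition state, 2.18 Å, turned out 0.02 Å too long. Rh6-O5 runs from 2.02 Å at the outset to 2.06 Å at the top and to 2.13 Å at the finish. The angle O5-Rh6-C3 is 97° at the top, and at the top the angle N1-Rh6-C3 is 79°, at the finish 79°. C3-H3 passes from 1.08 Å at the outset to 1.31 Å at the top, and at the top H3-O4 is 1.33 Å, at the finish 0.98 Å. At the top the angle C3-H3-O4 comes to 171°. For C3-H3 in the transition structure the forecast was 1.34 Å, 0.03 Å too long.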